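A meta-chlorophenyl ring sits on the carbonyl carbon, and the same carbon carries a four-carbon dienyl chain that ends in a methylene group. The reaction as drawn is `Clc1cccc([C:5](/[CH:1]=[CH:8]\[CH:3]=[CH2:4])=[O:2])c1>>Clc1cccc([C:5]2=[CH:1][CH:8]=[CH:3][CH2:4][O:2]2)c1`. The step drawn here, read from left to right, is a 6 pi electrocyclic ring closure. The reactant, `[CH2:4]=[CH:3]/[CH:8]=[CH:1]\[C:5](=[O:2])c1cccc(Cl)c1`, is an open-chain conjugated dienone. The product, `Clc1cccc([C:5]2=[CH:1][CH:8]=[CH:3][CH2:4][O:2]2)c1`, is a cyclic ether with a six-membered ring of five carbons and one oxygen, and the aryl group stands on a ring carbon. In the reactant, the carbonyl oxygen O2 bears no substituent and the chain end C4 bears two hydrogens. Along the chain, C1, C8 and C3 each carry one hydrogen and no other group. The C1-C8 double bond is drawn cis, with C5 and C3 on one side of it. The new bond on the product side is C4-O2, which joins the methylene carbon to the carbonyl oxygen and closes the ring. No link between two atoms is gone from the drawing; the bonds that are lost are the second bonds of three double bonds. C5-O2 drops to a single bond, C8-C1 drops to a single bond, and C4-C3 drops to a single bond. C1-C5 rises to a double bond, and C3-C8 rises to a double bond. Energies, geometries and harmonic frequencies alike come from B3LYP-D3(BJ)/def2-SVP, gas phase; a reaction energy here is the product side's energy less the reactant side's, taken between the reactant and the product, each at its lowest located minimum; the class is one in which one molecule becomes another; free energies are for ideal gases at 298.15 K, each species at 1 atm. The electronic reaction energy of this step, -1.0 kcal/mol, becomes 2.0 kcal/mol in free energy: the correction amounts to +3.0 kcal/mol. This correction is made of +0.7 kcal/mol in zero-point energy and thermal enthalpy and +2.3 kcal/mol in the entropy term. Across all classes, over 14,077 computed steps in which one molecule becomes another (none larger than 26 non-hydrogen atoms), the median correction is 0.0 kcal/mol, four in five from -1.7 kcal/mol to +2.8 kcal/mol; without a class to go by, the estimate is the electronic reaction energy itself, give or take 2.8 kcal/mol. Narrowed to this class (178 counted steps) the median correction is +3.2 kcal/mol and four in five fall between +2.7 kcal/mol and +3.6 kcal/mol; the step told here stands inside that range. To estimate the reaction energy in free energy of a further step of this class, add 3.2 kcal/mol to its electronic reaction energy and allow 0.5 kcal/mol, that range's farthest reach from its median; what the margin covers is the correction's spread, not the error of a reaction energy. Worked on this step, the rule by the count of molecules keeps -1.0 kcal/mol; computed: 2.0 kcal/mol; 3.0 kcal/mol apart, outside the count's margin of 2.8 kcal/mol. With the class known, -1.0 kcal/mol plus 3.2 kcal/mol comes to 2.2 kcal/mol, which leaves 0.2 kcal/mol to the computed 2.0 kcal/mol, inside the class's margin of 0.5 kcal/mol; here the class's rule comes nearer.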